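Let us start at the board with the two molecules as drawn. On the left we write `C/[C:2](=[S+:9]\[O-:6])C1OCCO1`. Its carbon C2 carries a methyl group and a dioxolane ring, and it is doubly bonded to S9, which has a formal plus charge and holds O6 with its formal minus charge. On the right we write `C[C:5]#[C:1]Br`, an alkyne in which C5 bears a methyl group and C1 bears the bromine. The chain C2, S9, O6 has two ends and the alkyne has two carbons, so a five-membered ring can close in two ways.

Here is the fork. We write the bromo-bearing carbon at oxygen path as `C/[C:2](C1OCCO1)=[S+:9]\[O-:6].C[C:5]#[C:1]Br>>C[C@:2]1(C2OCCO2)[S:9][O:6][C:1](Br)=[C:5]1C`. Here C2-C5 and O6-C1 are the new bonds. We write the bromo-bearing carbon at carbon path as `C/[C:2](C1OCCO1)=[S+:9]\[O-:6].C[C:5]#[C:1]Br>>C[C@:2]1(C2OCCO2)[S:9][O:6][C:5](C)=[C:1]1Br`. There the new bonds are C2-C1 and O6-C5. On both paths C2-S9 drops to a single bond and C1-C5 drops from a triple to a double bond. Each product ring holds S9 and O6 side by side, with the bromine on the carbon next to O6 in one ring and next to C2 in the other.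

What would one expect from the structures alone? The forecaster reasoned that O6 would be the electron-rich end of the dipole and that C2 would be its electron-poor end. It thought that the bromo-bearing C1 would be the electron-poor alkyne carbon. The forecaster argued that O6 should pair with C1 and C2 with the methyl-bearing C5. It reasoned that the methyl and dioxolane groups on C2 would sit badly beside the large bromine, and that the small methyl-bearing C5 would cost less there. The forecaster expected that the bromo-bearing carbon at oxygen path would have the lower barrier, by a definite margin.

For the energies, barriers are counted from the separated molecules; unless something else is named they are given in electronic energy, in the gas phase, at ωB97M-V/def2-TZVP//B3LYP-D3(BJ)/def2-SVP. The blind forecast that the bromo-bearing carbon at oxygen path would have the lower barrier does not hold: the barrier in electronic energy above the separated molecules at ωB97M-V/def2-TZVP//B3LYP-D3(BJ)/def2-SVP in the gas phase on the bromo-bearing carbon at oxygen path, 26.8 kcal/mol, is higher than that on the bromo-bearing carbon at carbon path, 23.1 kcal/mol. On the margin, the blind forecast of 3.0 kcal/mol for the gap by which the bromo-bearing carbon at oxygen path would lie below the other, both barriers taken in electronic energy above the separated molecules at ωB97M-V/def2-TZVP//B3LYP-D3(BJ)/def2-SVP in the gas phase, came out 6.7 kcal/mol too large.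

Now we go back and look at each path on its way to the saddle point. Bond orders are Wiberg bond orders in the IAO basis and charges are IAO charges, at B3LYP-D3(BJ)/def2-SVP. The reacting atoms form a ring of five atoms on both paths. In the optimised structures we read C2-C5 at 2.26 Å and O6-C1 at 2.17 Å at the transition state of the bromo-bearing carbon at oxygen path. For the other path we read C2-C1 at 2.28 Å and O6-C5 at 2.18 Å at the transition state of the bromo-bearing carbon at carbon path. The transition state is early in both paths.

We now put the two barriers on one line. The barrier in electronic energy above the separated molecules at ωB97M-V/def2-TZVP//B3LYP-D3(BJ)/def2-SVP in the gas phase of the bromo-bearing carbon at carbon path lies 3.7 kcal/mol below that of the bromo-bearing carbon at oxygen path. The bromo-bearing carbon at carbon path is favoured over the bromo-bearing carbon at oxygen path, of the paths computed.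

How do the two saddle points compare in their charges? We begin with C2 and O6. The two paths are about the same in the charge on C2 and the charge on O6, all at the transition state. The alkyne carbons go on the board next. On one side of the board we have a charge of -0.08 e on C5 at the transition state of the bromo-bearing carbon at oxygen path and a charge of -0.13 e on C1. On the other side we have a charge of -0.25 e on C1 at the transition state of the bromo-bearing carbon at carbon path and a charge of 0.05 e on C5.

We turn from the saddle points to the two rings. The reaction energy in electronic energy between the separate, relaxed molecules of the two sides at ωB97M-V/def2-TZVP//B3LYP-D3(BJ)/def2-SVP in the gas phase on the bromo-bearing carbon at carbon path, -59.0 kcal/mol, is lower than that on the bromo-bearing carbon at oxygen path, -54.9 kcal/mol. One more line goes on the board, for the method that gave the geometries. The barrier in electronic energy above the separated molecules at B3LYP-D3(BJ)/def2-SVP in the gas phase on the bromo-bearing carbon at oxygen path, 16.5 kcal/mol, is higher than that on the bromo-bearing carbon at carbon path, 12.8 kcal/mol.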